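Note to self on this step: `C[C:5]([CH:6]=[CH2:2])=[CH2:9].FC(F)[CH:1]=[O:3]>>C[C:5]1=[CH:6][CH2:2][C@H:1](C(F)F)[O:3][CH2:9]1`.

The forecaster thought of the diene as the giving side and of the carbonyl as the accepting side. The step drawn here, read from left to right, is a hetero-Diels-Alder reaction of a diene with a heterodienophile. Partner A is `[CH2:2]=[CH:6][C:5](=[CH2:9])C`, which bears C2, C5, C6 and C9, and partner B is `[O:3]=[CH:1]C(F)F`, which bears C1 and O3. C2 and C9 are the two ends of the diene, the methyl group hangs on C5, and the difluoromethyl group hangs on C1. C2-C1 and C9-O3 form and close a ring of six atoms, with O3 as its one oxygen. C6-C5 rises to a double bond, while C2-C6, C5-C9 and C1-O3 each drop to a single bond.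

From these structures one would expect the difluoromethyl group to make C1 markedly electrophilic. The methyl group was thought to push electron density into the diene and to put the largest donor character on C9. The forecaster argued that C9 bonding to oxygen and C2 bonding to carbon would be the less matched pairing. The forecaster judged that an activated carbonyl and a poorer pairing should pull on the barrier in opposite directions and settle its height. For the geometry the forecaster expected a concerted event, strongly asynchronous. Carbon-carbon bond formation between the nucleophilic diene end and the electrophilic carbon should run in front, which would leave C2-C1 short. The carbon-oxygen bond should trail and C9-O3 should remain long. The forecaster concluded that one bond well along and the other hardly begun should make a central transition state overall.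

Now the calculation. The level is M06-2X/def2-TZVP//B3LYP-D3(BJ)/def2-SVP in the gas phase, the energies are given in electronic energy and a barrier is counted from the separated molecules, unless something else is named.

Start with the frontier orbitals of the two molecules. On the diene side the calculation finds the HOMO of partner A at -6.4 eV at B3LYP-D3(BJ)/def2-SVP and the LUMO of partner A at -0.7 eV at B3LYP-D3(BJ)/def2-SVP. The aldehyde side has the HOMO of partner B at -7.8 eV at B3LYP-D3(BJ)/def2-SVP and the LUMO of partner B at -1.9 eV at B3LYP-D3(BJ)/def2-SVP. Across the two partners, the gap from the HOMO of partner B to the LUMO of partner A at B3LYP-D3(BJ)/def2-SVP, 7.1 eV, is larger than the gap from the HOMO of partner A to the LUMO of partner B at B3LYP-D3(BJ)/def2-SVP, 4.5 eV.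

Next, the price of reshaping the partners for the saddle point. The electronic distortion energy of partner A at B3LYP-D3(BJ)/def2-SVP in the gas phase, 24.5 kcal/mol, is larger than that of partner B, 15.5 kcal/mol. Against that stands an electronic interaction energy of -27.3 kcal/mol between the two distorted partners at the transition state at B3LYP-D3(BJ)/def2-SVP in the gas phase. The 24.5 kcal/mol of electronic energy to distort partner A, the 15.5 kcal/mol of electronic energy to distort partner B and the electronic interaction energy of -27.3 kcal/mol between them add up to the barrier of 12.7 kcal/mol in electronic energy above the separated molecules at B3LYP-D3(BJ)/def2-SVP in the gas phase.

The step as a whole comes with a -35.5 kcal/mol reaction energy at M06-2X/def2-TZVP//B3LYP-D3(BJ)/def2-SVP in the gas phase, in electronic energy, between the separate, relaxed molecules of the two sides. For the height of the climb, the calculation lands on a 19.4 kcal/mol barrier at M06-2X/def2-TZVP//B3LYP-D3(BJ)/def2-SVP in the gas phase, in electronic energy, above the separated molecules. The blind forecast of 23.0 kcal/mol for the barrier in electronic energy above the separated molecules at M06-2X/def2-TZVP//B3LYP-D3(BJ)/def2-SVP in the gas phase lies 3.6 kcal/mol over the calculated value.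

Now the saddle point itself, beginning with the contact between the diene end and the aldehyde carbon. The optimised structure has a C2-C1 distance of 1.99 Å at the transition state. The forecast of 2.05 Å for C2-C1 is 0.06 Å longer than the calculated value and counts as a hit. The contact to the oxygen comes out as a C9-O3 distance of 2.14 Å. The forecast of 2.45 Å for C9-O3 is 0.31 Å longer than the calculated value. At the other end of the path the closed ring has a C2-C1 distance of 1.53 Å at the product end of the path and a C9-O3 distance of 1.42 Å.

Then the electrons. By bond order is meant the Wiberg bond order in the IAO basis, by charge the IAO charge, at B3LYP-D3(BJ)/def2-SVP. The two new contacts have C2-C1 with a bond order of 0.48 at the transition state and C9-O3 with a bond order of 0.30. Along the diene carbons stand C6-C5 with a bond order of 1.36, C2-C6 with a bond order of 1.41 and C5-C9 with a bond order of 1.50. The old carbonyl bond has C1-O3 with a bond order of 1.46.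

Charges next, atom by atom. At the diene end that meets the oxygen, the path holds -0.30 e on C9 at the reactant end of the path and then -0.15 e on C9 at the transition state. The oxygen itself has -0.34 e on O3 at the reactant end of the path and then -0.46 e on O3 at the transition state. Between the molecules, partner A has given up 0.28 e of charge at the transition state, and partner B has taken up 0.28 e of charge at the transition state.

How far have the new bonds come? C2-C1 stands at 48% of its change in bond order at the transition state, and C9-O3 stands at 31% of its change in bond order. The two forming bonds have made 39% of their change in bond order on average, with a synchronicity of 0.78 at the transition state. C2-C1 is further along than C9-O3 at the transition state. The path has a single stage. The blind forecast that the transition state would be central does not hold: the transition state is early.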